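The forecaster thought first of a five-membered ring when it saw `N#CC[N:4]=[N+:3]=[N-:5].Clc1ccc([C:8]#[CH:9])cc1>>N#CC[n:4]1[n:3][n:5][cH:9][c:8]1-c1ccc(Cl)cc1`. As drawn, from left to right, this step is a 1,3-dipolar cycloaddition of an azide to an alkyne. Partner A is `N#CC[N:4]=[N+:3]=[N-:5]`, which bears N3, N4 and N5, and partner B is `[CH:9]#[C:8]c1ccc(Cl)cc1`, which bears C8 and C9.

We read the drawing on the board from left to right. N4 carries the cyanomethyl group, N5 is the free end of the azide, C8 bears the chlorophenyl ring and C9 carries a hydrogen. N4-C8 and N5-C9 are the two bonds that form, and the ring closes through N3.

Now we follow the forecaster's reasoning. It expected both new bonds to form in a single transition state. The forecaster reasoned that the cyanomethyl group would draw electron density from N4. It mistakenly expected N5 to keep the larger share of the dipole's highest occupied orbital, a share that in an azide belongs to the substituted nitrogen, here N4. The forecaster thought the chlorophenyl group would polarise the triple bond and would make C9 the more nucleophilic carbon. It expected the aryl group to stabilise developing charge at C8. The forecaster judged C8 the harder carbon to reach and the electronic match moderate. It expected N5-C9 to be somewhat more advanced than N4-C8 at the transition state, with both distances still long. The forecaster argued that the azide would have to bend and the alkyne would have to distort before overlap paid off. That distortion should set the barrier above the complex of the two partners. The forecaster concluded that the transition state would be central after weighing the forming bonds against their final lengths.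

We turn to the calculation. The path runs in one stage, and the saddle point has a single imaginary frequency of 435i cm-1.

Let us take the two ring bonds one at a time. The optimised structure has N4-C8 at 2.27 Å at the transition state. The forecast of 2.30 Å for N4-C8 was 0.03 Å too long, which counts as a hit. Across the ring we find N5-C9 at 2.11 Å: the forecast of 2.15 Å for N5-C9 was 0.04 Å too long, which counts as a hit. Beside these we write N4-C8 at 1.37 Å at the product end of the path and N5-C9 at 1.36 Å.

How far have the bonds come? Bond orders are Wiberg bond orders in the IAO basis and charges are IAO charges, at B3LYP-D3(BJ)/def2-SVP. For the new bonds we write up N4-C8 with a bond order of 0.23 at the transition state and N5-C9 with a bond order of 0.34. For the bonds of the azide and the alkyne, the calculation has N4-N3 with a bond order of 1.43, N3-N5 with a bond order of 2.12 and C8-C9 with a bond order of 2.50. N4-C8 stands at 19% of its change in bond order, and N5-C9 stands at 25% of its change in bond order. The two forming bonds have made 22% of their change in bond order on average. The blind forecast that the transition state would be central does not hold: the saddle point is early.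

Next we come to the energies. Here the level is ωB97M-V/def2-TZVP//B3LYP-D3(BJ)/def2-SVP in the gas phase, energies are told in electronic energy and a barrier is measured from the complex of the two partners, save where something else is named. Turning to the frontier orbitals, the gap from the HOMO of partner A to the LUMO of partner B at B3LYP-D3(BJ)/def2-SVP, 6.5 eV, is larger than the gap from the HOMO of partner B to the LUMO of partner A at B3LYP-D3(BJ)/def2-SVP, 5.0 eV. Between the partners, partner B has given up 0.04 e of charge at the transition state, and partner A has taken up 0.04 e of charge at the transition state.

We now take the transition state apart into its two distorted partners. The 19.6 kcal/mol of electronic energy to distort partner A, the 7.3 kcal/mol of electronic energy to distort partner B and the electronic interaction energy of -15.2 kcal/mol between them add up to the barrier of 11.7 kcal/mol in electronic energy above the separated molecules at B3LYP-D3(BJ)/def2-SVP in the gas phase. Over the whole step we have a reaction energy that comes to -67.2 kcal/mol in electronic energy between the minima at the two ends of the path at ωB97M-V/def2-TZVP//B3LYP-D3(BJ)/def2-SVP in the gas phase.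

The final figure on our board is a 23.6 kcal/mol barrier in electronic energy above the complex of the two partners at ωB97M-V/def2-TZVP//B3LYP-D3(BJ)/def2-SVP in the gas phase. The blind forecast of 25.0 kcal/mol for the barrier in electronic energy above the complex of the two partners at ωB97M-V/def2-TZVP//B3LYP-D3(BJ)/def2-SVP in the gas phase was 1.4 kcal/mol too high, which counts as a hit.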